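What changes in this step, `COC(=O)[C@@:2]12[CH:6]=[CH:7][C@@H:3]([C:5](=O)[O:1]1)[C:8](C(C)=O)=[CH:9]2>>COC(=O)[c:2]1[cH:6][cH:7][cH:3][c:8](C(C)=O)[cH:9]1.O=[C:5]=[O:1]`, and what does it tell me about a further step of its class?

Two bonds have to break, C3-C5 and C2-O1, and no bond has to form between atoms that stand apart in the reactant. As drawn, from left to right, this step is a retro-Diels-Alder loss of carbon dioxide from the bicyclic adduct of a 2-pyrone and an alkyne. The reactant has two bridgehead carbons, C2 and C3, joined by three bridges of two atoms each: C6 and C7, C9 and C8, O1 and C5. The bridge of O1 and C5 is a lactone: C5 carries a carbonyl oxygen and is joined to O1 by a single bond. C2 carries a methyl ester group and no hydrogen, while C3 carries one hydrogen. C8 carries an acetyl group, and C9 carries a hydrogen. On the product side stand two molecules. One is carbon dioxide, in which C5 holds its carbonyl oxygen and O1, and O1-C5 rises to a double bond. The other is a benzene ring, built from the four carbons of the two other bridges and the two bridgeheads. C7-C6 and C8-C9, drawn double in the reactant, are bonds of that benzene ring in the product. C3-C7, C3-C8, C6-C2 and C2-C9, drawn single in the reactant, gain double-bond character. In the benzene ring, C2 with its methyl ester group and C8 with its acetyl group stand on either side of C9, a meta arrangement, and C3, C6, C7 and C9 each carry one hydrogen.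

Reaction energies are differences between the separate, relaxed molecules of the two sides; the geometries come from B3LYP-D3(BJ)/def2-SVP and stay the same at both levels; the energies are electronic, in the gas phase. For this step the calculation gives a reaction energy of -54.1 kcal/mol at B3LYP-D3(BJ)/def2-SVP and of -58.8 kcal/mol at B3LYP-D3(BJ)/def2-TZVP; the shift is -4.7 kcal/mol. Within the class, over 367 counted steps, the median shift is -5.2 kcal/mol, with eight of ten between -6.1 kcal/mol and -4.8 kcal/mol; this step is among those counted and lies over that span. Given a further step of the class, take 5.2 kcal/mol off its reaction energy at B3LYP-D3(BJ)/def2-SVP to estimate the one at B3LYP-D3(BJ)/def2-TZVP, allowing 0.9 kcal/mol, as far as that span reaches from the median; what the margin covers is the shift's spread among the counted steps, not the error of either level. This step by the rule: -54.1 kcal/mol less 5.2 kcal/mol comes to -59.3 kcal/mol, where B3LYP-D3(BJ)/def2-TZVP gives -58.8 kcal/mol; the two values lie 0.5 kcal/mol apart, inside the margin; a step beyond the span's end nearer the median can still lie inside the margin, which is the span's longer side. This step's reaction energy is better taken from ωB97M-V/def2-TZVP, which on the same geometries gives -49.0 kcal/mol.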